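`S(=O)(Nc1ccc(cc1)CC)(=O)c1ccc2c(c1)C(=O)C[C@@H:3]([CH:6]1[CH2:2][CH2:5][O:1][CH2:4][CH2:7]1)O2`

Same on both sides of this step: every bond, the whole skeleton, and the configuration at C3, with start and end drawn alike. Here's the molecule: `S(=O)(Nc1ccc(cc1)CC)(=O)c1ccc2c(c1)C(=O)C[C@@H:3]([CH:6]1[CH2:2][CH2:5][O:1][CH2:4][CH2:7]1)O2`. The origin of both energies and geometries is the neural network potential OrbMol v2. The moving part to watch is the ring C7-C4-O1-C5-C2-C6, with O1 as its oxygen and C6 across from it, carrying C3 of the fused ring system. What happens here is a tetrahydropyran ring passing out of its chair. In the chair, C3 on C6 is equatorial.

The forecaster treated the ring as a saturated ether that ought to behave much like cyclohexane, with shorter carbon-oxygen bonds at O1 tightening it while softer torsions and a hydrogen-free oxygen eased the eclipsing, and judged that these effects roughly cancelled. The barrier was therefore placed near the cyclohexane value, set by a half-chair-like passage where ring atoms approach a common plane. The only substituent, C3 on C6, sat across from O1, and with no axial group to relieve, the forecaster saw nothing gained by leaving the chair. In the twist-boat, C6 was thought able to hold that group in a roughly pseudo-equatorial, isoclinal position at a small penalty. The passage itself was expected to squeeze the torsions around C6, with the branched group gauche to C2 and C7 adding a little to the barrier. The ring oxygen and carbonyl methylene on C3 could rotate away, and the distant sulfonamide and ethylphenyl portion were taken as spectators. With nothing outside the molecule in the gas phase to favour any form, the forecast settled on a barrier just above the cyclohexane value, a twist-boat well above the chair, and a shorter climb back.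

The potential was trained to match ωB97M-V/def2-TZVPD. A chair stands at the start and a twist-boat at the end. In the chair the ring's puckering amplitude is 0.56 Å, at the top of the barrier 0.58 Å, in the twist-boat 0.78 Å. Barriers count from the starting minimum, in gas-phase electronic energy. The path crosses a barrier of 10.9 kcal/mol. The path was traced from a single starting conformer. The guess of 10.8 kcal/mol for the barrier turned out 0.1 kcal/mol too low. The step ends 5.4 kcal/mol above its start. The guess for the end minus the start, 6.0 kcal/mol, ended up 0.6 kcal/mol too high. The energy profile also gives 5.5 kcal/mol for the reverse step. This is the first leg of a ring inversion; the way on to the other chair was not computed.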